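`[H]/N=[C:8](\[C:4]#[C:5]N)[NH2:9]`

Two bonds carry this step: N9-C5 forms and C8-N9 breaks. In other words, the amino group N9 leaves the amidine carbon C8 and lands on C5, the alkyne carbon two positions along the chain that already bears an amino group of its own. The starting material is `[H]/N=[C:8](\[C:4]#[C:5]N)[NH2:9]`, and the outcome is `N=[C:8]=[C:4]=[C:5](N)[NH2:9]`. As drawn, the triple bond C4-C5 drops to a double bond, and the single bond C8-C4 rises to a double bond, so the product has a run of cumulated double bonds from the imine nitrogen through C8 and C4 to C5, and C5 ends up with two amino groups.

At the saddle point the reacting atoms C8, C4, C5 and N9 form a ring of four atoms. The saddle point and the minima on both sides of it were optimised at B3LYP-D3(BJ)/def2-SVP in the gas phase; every other level named below is a single point on those same structures.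

For somebody who wants to use such a number, the practical questions are these. How high is the barrier for walking an amino group across this carbon chain? How does that figure differ from level to level? And what does the dispersion term do to it?

A word on conventions comes before any energy: unless something else is named, an energy here is an electronic energy at B3LYP-D3(BJ)/def2-SVP in the gas phase, and a barrier is counted from the minimum at the reactant end of the path.

The dispersion term is the place to start, the rest of the recipe being left as it is: at B3LYP-D3(BJ)/def2-SVP, in electronic energy, the D3(BJ) dispersion term moves the barrier, counted from the minimum at the reactant end of the path, by 0.8 kcal/mol, which counts as about the same.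

Next comes the change of level to the two others with their own basis set. For one of them, set against B3LYP-D3(BJ)/def2-SVP, M06-2X/def2-TZVP//B3LYP-D3(BJ)/def2-SVP moves the barrier, counted from the minimum at the reactant end of the path, by 0.7 kcal/mol, which counts as about the same, both in electronic energy in the gas phase. For the other, set against B3LYP-D3(BJ)/def2-SVP, ωB97M-V/def2-TZVP//B3LYP-D3(BJ)/def2-SVP lowers the barrier, counted from the minimum at the reactant end of the path, by 2.8 kcal/mol, both in electronic energy in the gas phase.

With the shifts told, the barriers themselves can be set side by side for this one saddle point: the barrier in electronic energy above the minimum at the reactant end of the path in the gas phase, always with the saddle point and the minima on both sides as optimised at B3LYP-D3(BJ)/def2-SVP, comes to 56.7 kcal/mol at B3LYP-D3(BJ)/def2-SVP, 57.6 kcal/mol at B3LYP/def2-SVP, 57.4 kcal/mol at M06-2X/def2-TZVP and 53.9 kcal/mol at ωB97M-V/def2-TZVP.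

That leaves the energy balance between the amidine and its rearranged isomer, taken in the same order of levels. At the geometry's own level the step has a -4.3 kcal/mol reaction energy in electronic energy between the minima at the two ends of the path at B3LYP-D3(BJ)/def2-SVP in the gas phase. Leaving the dispersion term out gives a -4.2 kcal/mol reaction energy in electronic energy between the minima at the two ends of the path at B3LYP/def2-SVP//B3LYP-D3(BJ)/def2-SVP in the gas phase. The calculation then finds a -0.7 kcal/mol reaction energy in electronic energy between the minima at the two ends of the path at M06-2X/def2-TZVP//B3LYP-D3(BJ)/def2-SVP in the gas phase. The final entry is a 0.0 kcal/mol reaction energy in electronic energy between the minima at the two ends of the path at ωB97M-V/def2-TZVP//B3LYP-D3(BJ)/def2-SVP in the gas phase.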